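Which groups sit on or next to the reacting atoms? The structures of the step carry the answer: `Cl[C:4]1=[CH:5]C[CH:2]=[CH:9]1.N#C[C:7]#[CH:6]>>N#C[C:7]1=[CH:6][C@H:2]2C[C@@H:5]1[C:4](Cl)=[CH:9]2`.

As drawn, from left to right, this step is a Diels-Alder reaction with an alkyne as the dienophile.

What is the diene? It is `Cl[C:4]1=[CH:5]C[CH:2]=[CH:9]1`, a ring of five carbons. Its ends, C5 and C2, each carry one hydrogen and are linked through the ring's methylene group. Chlorine stands on C4, the inner diene carbon bonded to C5; C9, the inner carbon bonded to C2, carries a hydrogen.

What is the dienophile? It is `[CH:6]#[C:7]C#N`: C7 carries the cyano group and C6 carries a hydrogen.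

What stands on the product side? The molecule `N#C[C:7]1=[CH:6][C@@H:2]2[CH:9]=[C:4](Cl)[C@H:5]1C2` is bicyclic: a ring of six atoms, C2, C6, C7, C5, C4 and C9, with the methylene group bridging C2 and C5. C5 lies between the chlorine-bearing C4 and the cyano-bearing C7.

Which bonds are new? C5-C7 forms between a diene end and the cyano-bearing carbon, and C2-C6 forms between the other diene end and the hydrogen-bearing carbon.

Which bonds are gone? None breaks. C5-C4 and C9-C2 each drop to a single bond, and C4-C9 rises to a double bond. C7-C6, triple in the alkyne, is double in the product.

All energies are electronic energies in the gas phase; a reaction energy is the difference between the separate, relaxed molecules of the two sides; the two levels differ in how the energy is computed, not in the structures: the geometries are those of B3LYP-D3(BJ)/def2-SVP.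

This step's reaction energy reads -38.4 kcal/mol at B3LYP-D3(BJ)/def2-SVP and -32.1 kcal/mol at B3LYP-D3(BJ)/def2-TZVP, a shift of +6.3 kcal/mol.

Within the class, over 121 counted steps, the median shift is +5.7 kcal/mol and eight of ten fall between +4.9 kcal/mol and +8.3 kcal/mol; among those counted, this step lies inside that span.

For a further step in this class, the estimate of the reaction energy at B3LYP-D3(BJ)/def2-TZVP is the value at B3LYP-D3(BJ)/def2-SVP plus 5.7 kcal/mol, with a margin of 2.6 kcal/mol (how far that span reaches from its median); what the margin covers is the shift's spread among the counted steps, not the error of either level.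

For this step the rule yields -38.4 kcal/mol plus 5.7 kcal/mol, that is -32.7 kcal/mol; the value computed at B3LYP-D3(BJ)/def2-TZVP is -32.1 kcal/mol, 0.6 kcal/mol away, inside the margin.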